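`C[C:7](=O)[O:8][NH:1][O:2]O`

A carbonyl carbon, C7, carries a methyl group and is tied through O8 to N1. N1 bears one hydrogen and is bonded on its other side to O2, and O2 carries a hydroxyl group. The step as drawn is `C[C:7](=O)[O:8][NH:1][O:2]O>>C[C:7](=O)[O:2]O.[O:8]=[NH:1]`.

Reading across the arrow, C7-O2 forms, C7-O8 breaks and N1-O2 breaks. N1-O8 rises to a double bond. The acetyl group thus passes from O8 to O2 and ends up in `C[C:7](=O)[O:2]O`, while O8 stays on N1 in `[NH:1]=[O:8]`. At the saddle point the reacting atoms C7, O8, N1 and O2 form a ring of four atoms.

The saddle point and the minima on both sides were optimised at B3LYP-D3(BJ)/def2-SVP, and every other level is a single point on those structures. How high is the barrier to this transfer, and how far does that number differ from level to level? The level is B3LYP-D3(BJ)/def2-SVP in the gas phase and the energies are given in electronic energy, unless something else is named; a barrier is counted from the minimum at the reactant end of the path.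

What does the dispersion term do to the barrier? Here, at B3LYP-D3(BJ)/def2-SVP, in electronic energy, the D3(BJ) dispersion term moves the barrier, counted from the minimum at the reactant end of the path, by 1.0 kcal/mol, which counts as about the same.

Two levels remain, and each has its own shift. For the next of them, in electronic energy in the gas phase, the change from B3LYP-D3(BJ)/def2-SVP to M06-2X/def2-TZVP//B3LYP-D3(BJ)/def2-SVP raises the barrier, counted from the minimum at the reactant end of the path, by 7.8 kcal/mol. For the last of them, in electronic energy in the gas phase, the change from B3LYP-D3(BJ)/def2-SVP to ωB97M-V/def2-TZVP//B3LYP-D3(BJ)/def2-SVP raises the barrier, counted from the minimum at the reactant end of the path, by 3.9 kcal/mol.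

What, then, are the barriers themselves? The geometry's own level has a barrier in electronic energy above the minimum at the reactant end of the path at B3LYP-D3(BJ)/def2-SVP in the gas phase that comes to 46.3 kcal/mol. The single point with the dispersion term left out brings a barrier in electronic energy above the minimum at the reactant end of the path at B3LYP/def2-SVP//B3LYP-D3(BJ)/def2-SVP in the gas phase that comes to 47.3 kcal/mol. The next single point yields a barrier in electronic energy above the minimum at the reactant end of the path at M06-2X/def2-TZVP//B3LYP-D3(BJ)/def2-SVP in the gas phase that comes to 54.2 kcal/mol. The calculation closes the series with a barrier in electronic energy above the minimum at the reactant end of the path at ωB97M-V/def2-TZVP//B3LYP-D3(BJ)/def2-SVP in the gas phase that comes to 50.2 kcal/mol.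

And how do the two ends of the path stand to each other? The geometry's own level returns a -0.2 kcal/mol reaction energy in electronic energy between the minima at the two ends of the path at B3LYP-D3(BJ)/def2-SVP in the gas phase. The single point with the dispersion term left out brings a -0.4 kcal/mol reaction energy in electronic energy between the minima at the two ends of the path at B3LYP/def2-SVP//B3LYP-D3(BJ)/def2-SVP in the gas phase. Next in the series stands a -2.7 kcal/mol reaction energy in electronic energy between the minima at the two ends of the path at M06-2X/def2-TZVP//B3LYP-D3(BJ)/def2-SVP in the gas phase. The final single point yields a -3.3 kcal/mol reaction energy in electronic energy between the minima at the two ends of the path at ωB97M-V/def2-TZVP//B3LYP-D3(BJ)/def2-SVP in the gas phase.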